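`CC(=O)N(C)c1ccc([CH2:7][c:2]2[n:6][o:5][c:8](=O)[o:1]2)cc1`

One bond has to be made, C7-N6, and three have to be broken, C7-C2, N6-O5 and C8-O1, in this step: `CC(=O)N(C)c1ccc([CH2:7][c:2]2[n:6][o:5][c:8](=O)[o:1]2)cc1>>CC(=O)N(C)c1ccc([CH2:7][N:6]=[C:2]=[O:1])cc1.O=[C:8]=[O:5]`. As drawn, from left to right, this step is a loss of carbon dioxide from a dioxazolone to an isocyanate (the Lossen type).

The reactant holds a five-membered ring of two carbons, two oxygens and one nitrogen. In that ring C2 is bonded to N6 and O1, O5 links N6 to C8, and C8 is bonded to O1. C8 also carries a carbonyl oxygen outside the ring, an atom without a label. N6 has its two ring neighbours as its only partners. C2 carries the methylene carbon C7, the one substituent on the ring. C7 has two hydrogens and is bonded on its other side to a benzene ring. Opposite C7 on that benzene ring stands an amide nitrogen bearing a methyl group and an acetyl group.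

The product side holds two molecules. One is the isocyanate: C7 passes from C2 to N6, and the new C7-N6 bond makes a chain that runs from the methylene carbon through N6 and C2 to O1. C2-O1 rises to a double bond, and C2 is doubly bonded to N6 as well. The other molecule is carbon dioxide, made of C8, O5 and the carbonyl oxygen. N6-O5 and C8-O1 are lost, and O5-C8 rises to a double bond.

The geometries come from B3LYP-D3(BJ)/def2-SVP and stay the same at both levels; the comparison is of electronic energies in the gas phase; a reaction energy is the difference between the separate, relaxed molecules of the two sides. At B3LYP-D3(BJ)/def2-SVP this step's reaction energy is -38.7 kcal/mol; at B3LYP-D3(BJ)/def2-TZVP it is -42.6 kcal/mol; the shift is -3.9 kcal/mol. Within the class, over 256 counted steps, the shift has its median at -3.9 kcal/mol; -4.5 kcal/mol to -3.5 kcal/mol holds eight of ten; this step is among those counted and lies inside that span. For a further step in this class, take 3.9 kcal/mol off its reaction energy at B3LYP-D3(BJ)/def2-SVP to estimate the one at B3LYP-D3(BJ)/def2-TZVP, allowing 0.6 kcal/mol (how far that span reaches from its median); what the margin covers is the shift's spread among the counted steps, not the error of either level. Worked on this step, -38.7 kcal/mol less 3.9 kcal/mol makes -42.6 kcal/mol: the value at B3LYP-D3(BJ)/def2-TZVP, to the tenth.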